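Two bonds have to be made in `O=C(C(F)(F)F)[C:8]#[N+:2][S-:9].C[C:6](C)=[N:7]CC#N>>C[C:6]1(C)[C:8](C(=O)C(F)(F)F)=[N:2][S:9][N:7]1CC#N`: C8-C6 and S9-N7. I find no bond that breaks outright. C6-N7 drops to a single bond. C8-N2 is drawn triple on the left and double on the right. In the left partner, N2 carries a formal positive charge and S9 a formal negative one. On the right, both charges are gone. I count the new ring: C6, C8, N2, S9 and N7, five atoms. C6 keeps its two methyl groups. C8 keeps its carbonyl with the trifluoromethyl group. N7 keeps its methylene with the cyano group.

As drawn, from left to right, this step is a 1,3-dipolar cycloaddition of a nitrile sulfide to an imine. This way round is computed here as a rival to the other one; whether partners of these two kinds take it in an experiment is not said here.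

I have one step and one saddle point. I take its geometry as given: the saddle point and the minima on both sides were optimised at B3LYP-D3(BJ)/def2-SVP. Every other level is a single point on those geometries. How high is the barrier? How far does the number differ from level to level? What lies between the two ends of the step?

One convention comes before any energy: what follows is electronic energy at B3LYP-D3(BJ)/def2-SVP in the gas phase wherever nothing else is named, with each barrier counted from the separated molecules.

I begin with the shifts and leave the barriers for afterwards. I take the dispersion term on its own. At B3LYP-D3(BJ)/def2-SVP, in electronic energy, the D3(BJ) dispersion term lowers the barrier, counted from the separated molecules, by 12.1 kcal/mol. Next I change the basis set. Set against B3LYP-D3(BJ)/def2-SVP, B3LYP-D3(BJ)/6-31G(d)//B3LYP-D3(BJ)/def2-SVP moves the barrier, counted from the separated molecules, by 0.4 kcal/mol, which counts as about the same, both in electronic energy in the gas phase. Then I change the functional too, on that basis set. Set against B3LYP-D3(BJ)/def2-SVP, M06-2X/6-31G(d)//B3LYP-D3(BJ)/def2-SVP raises the barrier, counted from the separated molecules, by 4.2 kcal/mol, both in electronic energy in the gas phase.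

With the shifts in hand, I write down the barriers in the same order. The barrier in electronic energy above the separated molecules in the gas phase, always with the saddle point and the minima on both sides as optimised at B3LYP-D3(BJ)/def2-SVP, comes to 8.4 kcal/mol at B3LYP-D3(BJ)/def2-SVP, 20.5 kcal/mol at B3LYP/def2-SVP, 8.8 kcal/mol at B3LYP-D3(BJ)/6-31G(d) and 12.6 kcal/mol at M06-2X/6-31G(d).

Now I turn to the two ends of the step, and I keep the same order of levels. I start from a reaction energy in electronic energy between the separate, relaxed molecules of the two sides at B3LYP-D3(BJ)/def2-SVP in the gas phase that comes to -31.8 kcal/mol. Next stands a reaction energy in electronic energy between the separate, relaxed molecules of the two sides at B3LYP/def2-SVP//B3LYP-D3(BJ)/def2-SVP in the gas phase that comes to -19.7 kcal/mol. Then I note a reaction energy in electronic energy between the separate, relaxed molecules of the two sides at B3LYP-D3(BJ)/6-31G(d)//B3LYP-D3(BJ)/def2-SVP in the gas phase that comes to -31.6 kcal/mol. I close on a reaction energy in electronic energy between the separate, relaxed molecules of the two sides at M06-2X/6-31G(d)//B3LYP-D3(BJ)/def2-SVP in the gas phase that comes to -39.1 kcal/mol.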